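Let us begin with what the forecaster has in front of it, and what it lacks. It sees the two drawn molecules, the product, the list of bonds that change, and the method and medium that apply. It sees no energy, no length, no bond order. On the board we have `Cl[C:5]1=[CH:3]C[CH:7]=[CH:2]1.N#C[C:4]#[CH:8]>>N#C[C:4]1=[CH:8][C@@H:3]2C[C@H:7]1[CH:2]=[C:5]2Cl`, and partner A is `Cl[C:5]1=[CH:3]C[CH:7]=[CH:2]1`, which bears C2, C3, C5 and C7, and partner B is `[CH:8]#[C:4]C#N`, which bears C4 and C8. Partner A is a five-membered ring with two double bonds and a chlorine on C5. Partner B is an alkyne whose C4 carries the cyano group and whose C8 carries a hydrogen. The ends of the diene are C3 and C7. C3-C8 forms and C7-C4 forms, so a bicyclic product arises in which C3 and C7 are the bridgeheads. The reacting atoms C3, C5, C2, C7, C4 and C8 make a ring of six atoms at the transition state.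

Now the reasoning from the drawing alone. The forecaster reasoned that the cyano group pulls electron density away from C4, and so mistook C4 for the better acceptor of the two alkyne carbons, which is in fact the far carbon, C8. From that mistaken premise it reasoned that bond formation would be funnelled toward C4, so that C7-C4 should be the shorter of the two new bonds at the saddle point. The forecaster thought that the chlorine on C5 pushes density toward C3, and that this end would be the more nucleophilic one. It reasoned that C3 is paired with what it had mistaken for the less activated alkyne carbon, so the difference between the two lengths should be moderate. For the barrier, the forecaster argued that the cyano group should bring the climb down, while an alkyne should react somewhat less readily than a like alkene. On the position of the saddle point, the forecaster judged that the bond formation it pictured would make the transition state central.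

We turn to the optimised saddle point, and we take the geometry before anything else. For the bond at the chlorine side of the diene, the calculation finds C3-C8 measuring 2.03 Å at the transition state; the forecast of 2.30 Å for C3-C8 was 0.27 Å too long. The other new bond, the one to the carbon that bears the cyano group, comes out as C7-C4 measuring 2.59 Å. The forecast of 2.17 Å for C7-C4 was 0.42 Å too short.

The next question is how far each bond has come, and for that we need a convention: by bond order is meant the Wiberg bond order in the IAO basis, by charge the IAO charge, at B3LYP-D3(BJ)/def2-SVP. On that scale C3-C8 has made 43% of its change in bond order at the transition state, whereas C7-C4 has made 19% of its change in bond order. The motion across the saddle point is described by a single imaginary frequency of 449i cm-1, and in it C3-C8 makes up 79% of the stretching of the two forming bonds in the imaginary mode. Averaging over the pair, the two forming bonds have made 31% of their change in bond order on average at the transition state. As to where on the path this point lies, the blind forecast that the transition state would be central does not hold: the transition state is early.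

What remains is the height. One line on bookkeeping: barriers are counted from the separated molecules; unless something else is named they are given in electronic energy, in the gas phase, at ωB97M-V/def2-TZVP//B3LYP-D3(BJ)/def2-SVP. At the geometry method itself we can split the climb into its parts: the 13.5 kcal/mol of electronic energy to distort partner A, the 10.5 kcal/mol of electronic energy to distort partner B and the electronic interaction energy of -14.1 kcal/mol between them add up to the barrier of 9.9 kcal/mol in electronic energy above the separated molecules at B3LYP-D3(BJ)/def2-SVP in the gas phase. With the refined energy on the same geometry, the computed result is a 16.3 kcal/mol barrier in electronic energy above the separated molecules at ωB97M-V/def2-TZVP//B3LYP-D3(BJ)/def2-SVP in the gas phase. The blind forecast of 17.0 kcal/mol for the barrier in electronic energy above the separated molecules at ωB97M-V/def2-TZVP//B3LYP-D3(BJ)/def2-SVP in the gas phase was 0.7 kcal/mol too high, which counts as a hit.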